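Question: for the closure of `C[C:8](/[N:1]=[CH:6]\N)=[C:4](N)N` to `CC1=NC(N)C1(N)N`, how high is the barrier, how long is the new bond at the transition state, and where on the path does the transition state lie?

The forecaster thought of a four-electron ring closure on seeing the open chain. It reasoned that the closure should also have a polar side. The forecaster mistook C4, with its two amino groups, for the nucleophilic end, though those groups make the far alkene carbon, C8, nucleophilic instead; in the forecaster's view C6 would act as the electrophilic carbon of the amidine unit. The forecaster pictured the electron flow as one that would end on N1.

The forecaster argued that several things should push the barrier up. It reasoned that the small ring would be costly to build, and that both C4 and C6 would have to become tetrahedral. The forecaster assumed that the open chain would give up its conjugation on closing. It thought that C6 should be a poor electrophile, since its own amino group would donate into it. The forecaster judged that the amino groups on C4 would temper the barrier somewhat. From the cost of the product the forecaster inferred that the transition state would be late, and that the new bond should already be fairly short there.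

The drawn structures fix the bookkeeping. The labelled reaction is `C[C:8](/[N:1]=[CH:6]\N)=[C:4](N)N>>C[C:8]1=[N:1][CH:6](N)[C:4]1(N)N`. C4-C6 forms and closes a ring of four atoms: C8, N1, C6 and C4. C4-C8 drops to a single bond. C8-N1 rises to a double bond. C6-N1 drops to a single bond. The methyl group stays on C8, and the three amino groups stay where they were, two on C4 and one on C6.

Now the calculation, starting with the geometry and the bonding. The saddle point shows C4-C6 measuring 2.23 Å at the transition state, and the closed ring has C4-C6 measuring 1.58 Å at the product end of the path. A word on definitions: the charges are IAO charges and the bond orders are of Wiberg's kind, in the IAO basis, at B3LYP-D3(BJ)/def2-SVP. The calculation gives a C4-C6 bond order of 0.41 at the transition state. The ring's other three bonds show a C4-C8 bond order of 1.17, a C8-N1 bond order of 1.58 and a C6-N1 bond order of 1.26. As for the progress of the new bond, C4-C6 stands at 44% of its change in bond order. As for the course of the path, along the path the bonds change in one stage. On the polar side of the question, the calculation gives 0.16 e on C4 at the reactant end of the path and 0.10 e on C6. The saddle point carries 0.15 e on C4 at the transition state and 0.02 e on C6.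

The energies need a convention: what follows is electronic energy at ωB97M-V/def2-TZVP on geometries from B3LYP-D3(BJ)/def2-SVP in the gas phase wherever nothing else is named, with each barrier counted from the minimum at the reactant end of the path. The calculation gives a barrier of 56.2 kcal/mol in electronic energy above the minimum at the reactant end of the path at ωB97M-V/def2-TZVP//B3LYP-D3(BJ)/def2-SVP in the gas phase. For the whole step it gives a reaction energy of 11.0 kcal/mol in electronic energy between the minima at the two ends of the path at ωB97M-V/def2-TZVP//B3LYP-D3(BJ)/def2-SVP in the gas phase.

The verdicts come item by item. On the barrier: the blind forecast of 36.0 kcal/mol for the barrier in electronic energy above the minimum at the reactant end of the path at ωB97M-V/def2-TZVP//B3LYP-D3(BJ)/def2-SVP in the gas phase came out 20.2 kcal/mol too low. On the new bond: the blind forecast of 2.05 Å for C4-C6 at the transition state came out 0.18 Å too short. On the place of the transition state: the blind forecast that the transition state would be late does not hold: the transition state is central.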